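Two bonds have to be made in the reaction of the methyl member, `Br[C:5]#[N+:4][O-:1].C[CH:3]=[S:9]>>C[C@@H:3]1[O:1][N:4]=[C:5](Br)[S:9]1`: C5-S9 and O1-C3 are new bonds. No bond of the drawing breaks outright, and what is given up is bond order. S9-C3 drops to a single bond. C5-N4 is a triple bond in the drawn reactant and a double bond in the drawn product, while O1 and N4 stay linked by a single line on both sides, and their formal charges are gone in the product. The nitrile oxide `[O-:1][N+:4]#[C:5]Br` is common to all members. It offers the chain of O1, N4 and C5, and the two ends of that chain, O1 and C5, take up C3 and S9 of the thioaldehyde `C[CH:3]=[S:9]`. At the transition state the reacting atoms form a ring of five atoms. The drawn product `C[C@@H:3]1[O:1][N:4]=[C:5](Br)[S:9]1` holds a five-membered ring of O1, N4, C5, S9 and C3.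

What differs from member to member is the group on C3, the atom that lies between S9 and O1 in the product ring. The group therefore sits directly on one of the reacting atoms. In the methyl member it is a methyl group. In the oxazol-2-yl member, `[S:9]=[CH:3]c1ncco1`, C3 carries a five-membered ring containing oxygen and nitrogen, attached through the ring carbon that stands between those two atoms. The ethyl member, `CC[CH:3]=[S:9]`, has a chain of two carbons on C3, and in the hydrogen member, `[CH2:3]=[S:9]`, C3 bears hydrogen alone. As drawn, the members fall into three groups: a saturated carbon chain on C3 in the methyl and ethyl members, a ring carbon on C3 in the oxazol-2-yl member, and no carbon group at all in the hydrogen member. In the products C3 is a stereocentre in three members and a methylene carbon in `BrC1=NOCS1`.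

How high is the climb to the transition state for each of these groups, and which other quantity changes along with it? Unless something else is named, an energy here is an electronic energy at ωB97M-V/def2-TZVP on geometries from B3LYP-D3(BJ)/def2-SVP in the gas phase, and a barrier is counted from the separated molecules. In rising order of the barrier in electronic energy above the separated molecules at ωB97M-V/def2-TZVP//B3LYP-D3(BJ)/def2-SVP in the gas phase: the hydrogen member, 0.9 kcal/mol; the ethyl member, 2.1 kcal/mol, and the methyl member, 2.2 kcal/mol, and the oxazol-2-yl member, 2.5 kcal/mol, about the same. The series covers a range of 1.6 kcal/mol between the lowest and the highest value of the barrier in electronic energy above the separated molecules at ωB97M-V/def2-TZVP//B3LYP-D3(BJ)/def2-SVP in the gas phase in the series.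

The reaction energy is the next quantity to ask about. What does closing the ring give in each case? The calculation arrives at a reaction energy for the methyl member of -55.2 kcal/mol in electronic energy between the separate, relaxed molecules of the two sides at ωB97M-V/def2-TZVP//B3LYP-D3(BJ)/def2-SVP in the gas phase. With the oxazol-2-yl group on C3 there stands a reaction energy for the oxazol-2-yl member of -50.7 kcal/mol in electronic energy between the separate, relaxed molecules of the two sides at ωB97M-V/def2-TZVP//B3LYP-D3(BJ)/def2-SVP in the gas phase. The ethyl group on C3 goes with a reaction energy for the ethyl member of -55.9 kcal/mol in electronic energy between the separate, relaxed molecules of the two sides at ωB97M-V/def2-TZVP//B3LYP-D3(BJ)/def2-SVP in the gas phase. Hydrogen on C3 goes with a reaction energy for the hydrogen member of -56.3 kcal/mol in electronic energy between the separate, relaxed molecules of the two sides at ωB97M-V/def2-TZVP//B3LYP-D3(BJ)/def2-SVP in the gas phase.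

Now the geometry of the saddle point: how long are the two new bonds there? In rising order of the length of C5-S9 at the transition state: the oxazol-2-yl member, 2.44 Å; the ethyl member, 2.53 Å, and the methyl member, 2.53 Å, and the hydrogen member, 2.55 Å, about the same. For the other new bond the optimised structures have O1-C3 at 2.39 Å at the transition state of the methyl member, O1-C3 at 2.53 Å at the transition state of the oxazol-2-yl member and O1-C3 at 2.43 Å at the transition state of the ethyl member. Beside them stands O1-C3 at 2.36 Å at the transition state of the hydrogen member.

Lengths give distances, and bond orders give a second measure of the same two bonds. The charges are IAO charges and the bond orders are of Wiberg's kind, in the IAO basis, at B3LYP-D3(BJ)/def2-SVP. How far has each new bond come at the saddle point? The transition state is early in all four members. C5-S9 stands at 21% of its change in bond order at the transition state of the methyl member, and O1-C3 stands at 19% of its change in bond order. C5-S9 stands at 25% of its change in bond order at the transition state of the oxazol-2-yl member, and O1-C3 stands at 15% of its change in bond order. C5-S9 stands at 21% of its change in bond order at the transition state of the ethyl member, and O1-C3 stands at 18% of its change in bond order. C5-S9 stands at 19% of its change in bond order at the transition state of the hydrogen member, and O1-C3 stands at 18% of its change in bond order. C5-S9 and O1-C3 are about equally far along at the transition state of the hydrogen member.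

The remaining quantity is charge, asked atom by atom. What does O1, the oxygen end of the chain, carry? The calculation has O1 with a charge of -0.30 e at the transition state of the methyl member, O1 with a charge of -0.30 e at the transition state of the oxazol-2-yl member and O1 with a charge of -0.31 e at the transition state of the ethyl member. Beside them stands O1 with a charge of -0.28 e at the transition state of the hydrogen member. What of S9, the atom that meets C5? In rising order of the charge on S9 at the transition state: the ethyl member, -0.06 e, and the methyl member, -0.06 e, about the same; the hydrogen member, -0.03 e; the oxazol-2-yl member, 0.03 e. And what of C3, the atom that bears the group? In rising order of the charge on C3 at the transition state: the hydrogen member, -0.33 e; the oxazol-2-yl member, -0.23 e; the ethyl member, -0.16 e, and the methyl member, -0.16 e, about the same.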